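`CC(C)[C:5]([CH-:7][N+:8](C)=[CH2:4])=[C:3](C)[CH3:2]`

One position varies in this series, C5, and seven groups are tried on it: isopropyl, cyano, ethyl, methoxymethyl, acetyl, methoxycarbonyl and trifluoromethyl. The rest of the molecule stays as it is, and the atom labels are shared by all seven members. The isopropyl member can stand for the reaction as drawn: `CC(C)[C:5]([CH-:7][N+:8](C)=[CH2:4])=[C:3](C)[CH3:2]>>CC(C)/[C:5](=[CH:7]/[N:8](C)[CH3:4])[C:3](C)=[CH2:2]`. Without labels, its reactant is `C=[N+](C)[CH-]C(=C(C)C)C(C)C` and its product is `C=C(C)/C(=C\N(C)C)C(C)C`.

Read along the chain, C2 is a methyl carbon on C3, C3 is joined by a double bond to C5, C5 is bonded to C7, C7 to N8, and N8 by a double bond to C4, a methylene end. As drawn, the reactant has a positive charge on N8 and a negative charge on C7, and the product has neither. H2 starts on C2 and ends on C4: H2-C4 forms and H2-C2 breaks. Along the chain, C2-C3 rises to a double bond, C5-C7 rises to a double bond, C3-C5 drops to a single bond and N8-C4 drops to a single bond.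

The varied group stands on C5, two bonds from C2 and three bonds from C4, and it is attached to neither of the carbons that exchange H2. In every member the atom joined to C5 is a carbon, and what that carbon carries sorts the groups. In the isopropyl, ethyl and methoxymethyl groups it bears hydrogen, and the ethyl and methoxymethyl groups both attach through a methylene carbon. In the acetyl and methoxycarbonyl groups it is a carbonyl carbon, with a methyl group in the first and a methoxy oxygen in the second, as in the reactant `C=[N+](C)[CH-]C(C(=O)OC)=C(C)C`. In the cyano group, seen in `C=[N+](C)[CH-]C(C#N)=C(C)C`, it is triply bonded to nitrogen, and in the trifluoromethyl group, seen in `C=[N+](C)[CH-]C(=C(C)C)C(F)(F)F`, it bears three fluorines.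

Two questions are open. How high is the barrier with each group on C5? And which other quantity changes from member to member along with it?

Energies are given in electronic energy at ωB97M-V/def2-TZVP//B3LYP-D3(BJ)/def2-SVP in the gas phase and a barrier is counted from the reactant at its lowest located minimum, unless something else is named. Put the isopropyl group beside the cyano group: the barrier in electronic energy above the reactant at its lowest located minimum at ωB97M-V/def2-TZVP//B3LYP-D3(BJ)/def2-SVP in the gas phase for the isopropyl member, 7.6 kcal/mol, and that for the cyano member, 6.7 kcal/mol, are about the same. The two groups that attach through a methylene carbon come next: the barrier in electronic energy above the reactant at its lowest located minimum at ωB97M-V/def2-TZVP//B3LYP-D3(BJ)/def2-SVP in the gas phase for the ethyl member, 7.5 kcal/mol, and that for the methoxymethyl member, 7.1 kcal/mol, are about the same. Between the two groups with a carbonyl carbon on C5, the barrier in electronic energy above the reactant at its lowest located minimum at ωB97M-V/def2-TZVP//B3LYP-D3(BJ)/def2-SVP in the gas phase for the methoxycarbonyl member, 4.8 kcal/mol, is lower than that for the acetyl member, 7.2 kcal/mol. The trifluoromethyl group remains, and the calculation assigns it a barrier for the trifluoromethyl member of 5.8 kcal/mol in electronic energy above the reactant at its lowest located minimum at ωB97M-V/def2-TZVP//B3LYP-D3(BJ)/def2-SVP in the gas phase. Over the whole set there is a range of 2.8 kcal/mol between the lowest and the highest value of the barrier in electronic energy above the reactant at its lowest located minimum at ωB97M-V/def2-TZVP//B3LYP-D3(BJ)/def2-SVP in the gas phase in the series.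

The transition state is the next place to look. The charges are IAO charges and the bond orders are of Wiberg's kind, in the IAO basis, at B3LYP-D3(BJ)/def2-SVP. The transition state is early in all seven members. Bond orders put a figure on this for each group, taken in the same pairs. On average the two forming and breaking bonds stand at 36% of their change in bond order at the transition state of the isopropyl member, while on average the two forming and breaking bonds stand at 34% of their change in bond order at the transition state of the cyano member. In the methylene-linked pair, on average the two forming and breaking bonds stand at 35% of their change in bond order at the transition state of the ethyl member, while on average the two forming and breaking bonds stand at 33% of their change in bond order at the transition state of the methoxymethyl member. In the carbonyl pair, on average the two forming and breaking bonds stand at 30% of their change in bond order at the transition state of the acetyl member, while on average the two forming and breaking bonds stand at 29% of their change in bond order at the transition state of the methoxycarbonyl member. For the remaining group, on average the two forming and breaking bonds stand at 31% of their change in bond order at the transition state of the trifluoromethyl member.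

Which of the two bonds has come further, H2-C2 or H2-C4? H2-C2 and H2-C4 are about equally far along at the transition state of the methoxycarbonyl member, with a synchronicity of 0.98 at the transition state of the methoxycarbonyl member. Among the groups with hydrogen on the attached carbon, at the transition state of the isopropyl member, H2-C2 and H2-C4 are about equally far along, with a synchronicity of 0.98 at the transition state of the isopropyl member.

Another measure is the distance across which H2 reaches C4. The optimised structures have H2-C4 at 1.52 Å at the transition state of the isopropyl member, H2-C4 at 1.52 Å at the transition state of the ethyl member and H2-C4 at 1.53 Å at the transition state of the cyano member. Then come H2-C4 at 1.54 Å at the transition state of the methoxymethyl member and H2-C4 at 1.55 Å at the transition state of the trifluoromethyl member. The carbonyl pair has H2-C4 at 1.57 Å at the transition state of the acetyl member and H2-C4 at 1.57 Å at the transition state of the methoxycarbonyl member.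

Now the reaction energies. Every member ends in the same kind of neutral product, with C5-C7 drawn as a double bond and the group still on C5. In the calculation, in rising order of the reaction energy in electronic energy between the reactant and the product, each at its lowest located minimum at ωB97M-V/def2-TZVP//B3LYP-D3(BJ)/def2-SVP in the gas phase: the methoxycarbonyl member, -31.9 kcal/mol; the acetyl member, -30.0 kcal/mol; the trifluoromethyl member, -28.5 kcal/mol; the methoxymethyl member, -27.3 kcal/mol, and the cyano member, -27.1 kcal/mol, about the same; the ethyl member, -25.5 kcal/mol, and the isopropyl member, -24.6 kcal/mol, about the same. Does the reaction energy go along with the barrier here? Among the seven members, in eight of the nine pairs that differ in both, the lower barrier in electronic energy above the reactant at its lowest located minimum at ωB97M-V/def2-TZVP//B3LYP-D3(BJ)/def2-SVP in the gas phase goes with the lower reaction energy between the reactant and the product, each at its lowest located minimum, in the other one with the higher.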